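What sits on the reacting atoms of `N#Cc1cccc([C@H:5]2[CH:6]=[CH:7][CH2:9][C:8](=O)[O:2]2)c1>>N#Cc1cccc(/[CH:5]=[CH:6]\[CH:7]=[CH2:9])c1.O=[C:8]=[O:2]`? C5 carries one hydrogen and a benzene ring, and that ring bears a cyano group meta to C5. C5 is also bonded to O2 and to C6, and it is the stereocentre of the drawing. C6 and C7 each carry one hydrogen and are joined by a double bond. C9 is a methylene group between C7 and C8. C8 is the carbonyl carbon of an ester group, and O2 is the ring oxygen of that ester.

As drawn, from left to right, this step is a retro-hetero-Diels-Alder loss of carbon dioxide from a 3,6-dihydro-2-pyranone to a diene.

What stands on each side? The left side is one molecule, with a six-membered ring that holds one oxygen atom. The right side is two molecules. One is the open-chain diene `[CH2:9]=[CH:7]/[CH:6]=[CH:5]\c1cccc(C#N)c1`, whose chain runs through C5, C6, C7 and C9, with the benzene ring on C5 and a methylene end at C9. The other is carbon dioxide `O=[C:8]=[O:2]`, built from C8, O2 and the carbonyl oxygen of the ester.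

Which bonds are gone? Two bonds break, both of them in the ring. C9-C8 breaks, and this parts C8 from the carbon chain. C5-O2 breaks, and C5 has lost its oxygen neighbour.

Which bonds are new? No pair of atoms is newly joined: the change lies in bonds between atoms already linked. C6-C5 rises to a double bond. C9-C7 rises to a double bond. O2-C8 rises to a double bond. C7-C6 drops to a single bond.

Electronic energies in the gas phase are used throughout; one set of geometries, optimised at B3LYP-D3(BJ)/def2-SVP, serves both levels; reaction energies are differences between the separate, relaxed molecules of the two sides. The reaction energy of this step is -6.5 kcal/mol at B3LYP/def2-SVP, -0.9 kcal/mol at B3LYP-D3(BJ)/def2-SVP; that is a shift of +5.6 kcal/mol. Among the 492 steps counted for this class, the median shift is +4.3 kcal/mol and eight of ten fall between +3.6 kcal/mol and +5.9 kcal/mol; this step is among those counted and lies inside that span. For a further step in this class, the class's rule gives its reaction energy at B3LYP-D3(BJ)/def2-SVP as the one at B3LYP/def2-SVP plus 4.3 kcal/mol, usually to within 1.6 kcal/mol, that span's farthest reach from its median; it is the shift's spread that the margin measures: how near either level comes to the true value is another matter. On this step: -6.5 kcal/mol plus 4.3 kcal/mol gives -2.2 kcal/mol, against -0.9 kcal/mol at B3LYP-D3(BJ)/def2-SVP; 1.3 kcal/mol apart, inside the margin.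

How often such an estimate holds was counted on some computed cases of the class; for further cases it may hold less often.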